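I start at the reactant end of the path, with two separate molecules and every bond as drawn. One is `CCC(=O)[C:4]#[N+:5][S-:1]`, the other `c1coc([CH:8]=[O:6])n1`. In the sulfur compound, C4, N5 and S1 make a chain of three atoms, with a triple bond from C4 to N5, a formal plus on N5 and a formal minus on S1. C4 also carries a ketone carbonyl, and an ethyl group sits on the other side of that carbonyl. In the other molecule, C8 and O6 are the two atoms of an aldehyde group. That aldehyde sits on a five-membered ring holding one oxygen and one nitrogen.

Now the whole step as a drawing: `CCC(=O)[C:4]#[N+:5][S-:1].c1coc([CH:8]=[O:6])n1>>CCC(=O)[C:4]1=[N:5][S:1][O:6][C@H:8]1c1ncco1`. Two bonds form, C4-C8 and S1-O6, so the chain of three atoms and the aldehyde group end up joined at both ends. C4-N5 drops to a double bond. C8-O6 drops to a single bond. The product carries a new five-membered ring, and the formal plus and minus are gone. Walk round that ring from C4 and you meet N5, S1, O6, C8 and then C4 again. C4 keeps its ketone carbonyl, and C8 keeps its hydrogen and the ring it started on.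

As drawn, from left to right, this step is a 1,3-dipolar cycloaddition of a nitrile sulfide to a carbonyl group. This way round is one of two ways in which these two partners could add; calculation alone does not settle which way such partners take in an experiment.

For the bonds, the bond orders are of Wiberg's kind, in the IAO basis. For the energies, unless something else is named, barriers are counted from the complex of the two partners and given in electronic energy, in the gas phase, at B3LYP-D3(BJ)/def2-SVP. Along the path the bonds change in one stage.

For C4-C8 and S1-O6, 1% into the stretch of the path in which the bonds change, the electronic energy at B3LYP-D3(BJ)/def2-SVP in the gas phase stands at 6.5 kcal/mol above the complex of the two partners; C4-C8 is 2.56 Å long (bond order 0.05), S1-O6 is 2.85 Å long (0.04).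

Where does the transition state lie? The transition state lies at 50% of the stretch of the path in which the bonds change. Judged by how far the bond changes have come, the transition state is early.

How high is the barrier? The calculation finds a barrier of 17.5 kcal/mol in electronic energy above the complex of the two partners at B3LYP-D3(BJ)/def2-SVP in the gas phase. Beside it stands a barrier of 17.8 kcal/mol in electronic energy above the complex of the two partners at ωB97M-V/def2-TZVP//B3LYP-D3(BJ)/def2-SVP in the gas phase.

What do C4-C8 and S1-O6 look like at the transition state? 50% into the stretch of the path in which the bonds change, the electronic energy at B3LYP-D3(BJ)/def2-SVP in the gas phase stands at 17.5 kcal/mol above the complex of the two partners; C4-C8 is 1.94 Å long (bond order 0.44), S1-O6 is 2.44 Å long (0.29).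

From the point at 50% of that stretch the energy has 31.4 kcal/mol yet to fall to the minimum at the product end of the path. The step as a whole has a -13.9 kcal/mol reaction energy in electronic energy between the minima at the two ends of the path at B3LYP-D3(BJ)/def2-SVP in the gas phase. On the same geometries the more reliable ωB97M-V/def2-TZVP gives this step a reaction energy of -29.7 kcal/mol.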